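`CO[CH:3]1[N:9](C)[C:1](=O)[CH2:5]1`

Two bonds have to break in this step, C5-C1 and C3-N9, and no new bond is made between atoms that were apart. The reactant `CO[CH:3]1[N:9](C)[C:1](=O)[CH2:5]1` is a four-membered lactam: C1 carries the carbonyl oxygen, N9 a methyl group, C3 a methoxy group, and C5 is the methylene carbon between C1 and C3. With C5-C1 and C3-N9 broken, the molecule falls into two fragments. In one of them, C3-C5 rises to a double bond, which gives the vinyl ether `C=COC`. In the other, N9-C1 rises to a double bond, which gives methyl isocyanate, `CN=C=O`. The whole change reads `CO[CH:3]1[N:9](C)[C:1](=O)[CH2:5]1>>C[N:9]=[C:1]=O.CO[CH:3]=[CH2:5]`. At the saddle point the reacting atoms C1, C5, C3 and N9 form a ring of four atoms.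

The saddle point and the minima on both sides of it were optimised at B3LYP-D3(BJ)/def2-SVP in the gas phase. Each of the other two levels enters as a single point on those same structures. What this case can show is therefore limited to one matter: how a quoted barrier for this cleavage depends on the level named beside it. Two questions are open. What happens to the barrier when the same energies are taken with the dispersion term left out? And what happens on going to a different functional with a triple-zeta basis set? A convention is needed before any energy is quoted: unless something else is named, an energy here is an electronic energy at B3LYP-D3(BJ)/def2-SVP in the gas phase, and a barrier is counted from the minimum at the reactant end of the path.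

The shifts come before the absolute values. For the first of the two other levels, in electronic energy in the gas phase, the change from B3LYP-D3(BJ)/def2-SVP to B3LYP/def2-SVP//B3LYP-D3(BJ)/def2-SVP moves the barrier, counted from the minimum at the reactant end of the path, by 0.1 kcal/mol, which counts as about the same. For the second, in electronic energy in the gas phase, the change from B3LYP-D3(BJ)/def2-SVP to ωB97M-V/def2-TZVP//B3LYP-D3(BJ)/def2-SVP raises the barrier, counted from the minimum at the reactant end of the path, by 3.3 kcal/mol.

The barriers themselves can now be set side by side in the same order of levels, as what each calculation gives for this one cleavage and for nothing beyond it: the barrier in electronic energy above the minimum at the reactant end of the path in the gas phase, always with the saddle point and the minima on both sides as optimised at B3LYP-D3(BJ)/def2-SVP, comes to 43.2 kcal/mol at B3LYP-D3(BJ)/def2-SVP, 43.1 kcal/mol at B3LYP/def2-SVP and 46.5 kcal/mol at ωB97M-V/def2-TZVP.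

How do the two ends of the path compare in energy? At the geometry's own level the calculation finds a 12.4 kcal/mol reaction energy in electronic energy between the minima at the two ends of the path at B3LYP-D3(BJ)/def2-SVP in the gas phase. The single points with the dispersion term left out yield an 11.1 kcal/mol reaction energy in electronic energy between the minima at the two ends of the path at B3LYP/def2-SVP//B3LYP-D3(BJ)/def2-SVP in the gas phase. The remaining level returns a 14.8 kcal/mol reaction energy in electronic energy between the minima at the two ends of the path at ωB97M-V/def2-TZVP//B3LYP-D3(BJ)/def2-SVP in the gas phase.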